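`COCc1ccccc1[C:8]1=[CH:4][C:7](=[O:1])[C:5](=[O:6])[O:10]1`

Look at what sits around C5 in this reaction: `COCc1ccccc1[C:8]1=[CH:4][C:7](=[O:1])[C:5](=[O:6])[O:10]1>>COCc1ccccc1[C:8]([CH:4]=[C:7]=[O:1])=[O:10].[C-:5]#[O+:6]`. What does C5 carry? It bears O6 and links C7 to the ring oxygen O10. C7 carries O1, so you have two carbonyl groups side by side in a five-membered ring. C8 holds the aryl ring with its methoxymethyl group, and a double bond joins C8 to C4. Which bonds go? Two bonds break, O10-C5 and C5-C7, and both end at C5. That carbon leaves with O6, and C5-O6 rises to a triple bond. In the remaining chain, O10-C8 rises to a double bond, C7-C4 rises to a double bond, and C4-C8 drops to a single bond. As drawn, from left to right, this step is a loss of carbon monoxide from a furan-2,3-dione to an alpha-oxoketene.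

What would you expect from the structures alone? The forecaster reasoned that the adjacent carbonyl groups would suffer a destabilizing dipole alignment in the small ring. It argued that opening the ring would relieve this and, mistakenly, that it would extend conjugation to the aryl ring, which is already conjugated with the enone in the reactant. The forecaster judged that carbon monoxide would be a poor sink for the two sigma bonds lost. The ketene unit was expected to be a high-energy group as well. The forecaster concluded that the step should cost energy on the electronic surface. The forecaster pictured the barrier as a concerted loosening of both bonds at C5.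

Now for the climb itself. Here is the convention for what comes next: energies are given in electronic energy at ωB97M-V/def2-TZVP//B3LYP-D3(BJ)/def2-SVP in the gas phase, unless something else is named, and a barrier is counted from the reactant at its lowest located minimum. The calculation arrives at a barrier in electronic energy above the reactant at its lowest located minimum at ωB97M-V/def2-TZVP//B3LYP-D3(BJ)/def2-SVP in the gas phase that comes to 28.2 kcal/mol. On the height of the climb, the blind forecast of 30.0 kcal/mol for the barrier in electronic energy above the reactant at its lowest located minimum at ωB97M-V/def2-TZVP//B3LYP-D3(BJ)/def2-SVP in the gas phase was 1.8 kcal/mol too high, which counts as a hit.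

From where do you count? The minimum at the reactant end of the path is a starting point of its own, and from there you get a barrier in electronic energy above the minimum at the reactant end of the path at ωB97M-V/def2-TZVP//B3LYP-D3(BJ)/def2-SVP in the gas phase that comes to 27.9 kcal/mol.

Now keep the geometries and change the level. With the saddle point and the minima on both sides kept as optimised at B3LYP-D3(BJ)/def2-SVP, the barrier in electronic energy above the reactant at its lowest located minimum in the gas phase comes to 28.6 kcal/mol at B3LYP-D3(BJ)/def2-SVP, 27.7 kcal/mol at B3LYP/6-31G(d), 27.1 kcal/mol at B3LYP-D3(BJ)/6-31G(d), 29.9 kcal/mol at ωB97X-D/def2-TZVP and 28.2 kcal/mol at ωB97M-V/def2-TZVP. Take each change in turn, beginning with this one: in electronic energy in the gas phase, the change from B3LYP-D3(BJ)/def2-SVP to B3LYP/6-31G(d)//B3LYP-D3(BJ)/def2-SVP moves the barrier, counted from the reactant at its lowest located minimum, by 0.9 kcal/mol, which counts as about the same. Next, in electronic energy in the gas phase, the change from B3LYP-D3(BJ)/def2-SVP to B3LYP-D3(BJ)/6-31G(d)//B3LYP-D3(BJ)/def2-SVP lowers the barrier, counted from the reactant at its lowest located minimum, by 1.5 kcal/mol. Finally, in electronic energy in the gas phase, the change from B3LYP-D3(BJ)/def2-SVP to ωB97X-D/def2-TZVP//B3LYP-D3(BJ)/def2-SVP raises the barrier, counted from the reactant at its lowest located minimum, by 1.3 kcal/mol.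

Where does the step lead? The path shows a 17.7 kcal/mol reaction energy in electronic energy between the minima at the two ends of the path at B3LYP-D3(BJ)/def2-SVP in the gas phase. It also has an 11.7 kcal/mol reaction energy in electronic energy between the minima at the two ends of the path at ωB97M-V/def2-TZVP//B3LYP-D3(BJ)/def2-SVP in the gas phase. Separation brings a 14.3 kcal/mol reaction energy in electronic energy between the separate, relaxed molecules of the two sides at ωB97M-V/def2-TZVP//B3LYP-D3(BJ)/def2-SVP in the gas phase. The blind forecast of 8.0 kcal/mol for the reaction energy in electronic energy between the separate, relaxed molecules of the two sides at ωB97M-V/def2-TZVP//B3LYP-D3(BJ)/def2-SVP in the gas phase was 6.3 kcal/mol too low.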